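Drawn with labels, the reaction is `O=C(O)[C@H]1C[N:8](Cc2ccccn2)CC[C@H]1O.C[CH2:1][Br:6]>>C[CH2:1][N@@+:8]1(Cc2ccccn2)CC[C@@H](O)[C@@H](C(=O)O)C1.[Br-:6]`.

The substrate holds a six-membered ring with one nitrogen in it. That nitrogen is N8, and it bears three carbons: two ring methylenes and a methylene outside the ring, which joins it to a pyridine ring at the position next to the pyridine nitrogen. One of the ring methylenes is bonded to the ring carbon that carries the carboxylic acid group, and the hydroxyl group stands on the adjacent ring carbon. In the bromoethane, C1 carries a methyl group and Br6.

Which bonds change? N8-C1 forms and C1-Br6 breaks. In the product N8 bears four carbons and a formal positive charge, and bromide stands beside it as an anion.

In kind, the step is a substitution of halide by a tertiary amine.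

How high is the barrier of this step, and does one saddle point have one barrier or several?

Now to the energies: counting starts at the separated molecules, in gas-phase electronic energy, if nothing else is said. The source of both energies and geometries is a neural network potential named OrbMol v2. This step has a 25.7 kcal/mol barrier in electronic energy above the isolated molecules. A single starting conformer lies behind the barrier.

What becomes of this number when the kind of energy changes? In the treatment of low modes after Grimme, the entropy of each vibration lies between that of a harmonic oscillator and that of a free rotor, the softer vibrations standing closer to the rotor, while zero-point energy and enthalpy stay harmonic. Free energy (298 K, 1 atm, Grimme's treatment of low modes) instead of electronic energy raises the barrier measured from the separate molecules by 14.9 kcal/mol. The saddle point then shows a 40.6 kcal/mol barrier in free energy above the separate molecules.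

And what if the count begins with the two partners bound to each other? Counting from the two partners' complex instead of the isolated molecules adds 5.1 kcal/mol to the electronic barrier. The calculation puts the saddle point at a 30.8 kcal/mol barrier in electronic energy above the two partners' complex. Beside it stands a 33.0 kcal/mol barrier in free energy above the complex of the two partners. The potential imitates ωB97M-V with def2-TZVPD.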